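Which bonds have to be made and broken in `O=[C:5]=[CH:2]Br.C1CO[CH:8]=[CH:7]C1>>O=[C:5]1[C@@H:2](Br)[C@@H:7]2CCCO[C@H:8]12`, and what barrier does the step carry? As drawn, from left to right, this step is a [2+2] cycloaddition of a ketene with an alkene to a cyclobutanone. C2-C7 and C5-C8 have to be made, and no bond breaks outright. C2-C5 drops to a single bond, and C8-C7 drops to a single bond. One molecule, `O=[C:5]=[CH:2]Br`, is bromoketene: C5 is the central carbon of the ketene, doubly bonded to oxygen and to C2, and C2 bears the bromine and one hydrogen. The other, `[CH:7]1=[CH:8]OCCC1`, is dihydropyran, a six-membered ring with one oxygen, and its double bond joins C7 and C8. C8 is bonded to the ring oxygen and one hydrogen, while C7 bears one hydrogen and a ring methylene. The pairing is crosswise: the bromine-bearing C2 bonds to C7, and the ketene carbon C5 bonds to C8, the carbon on the ring oxygen. In the product `O=[C:5]1[C@@H:2](Br)[C@@H:7]2CCCO[C@H:8]12`, C5, C2, C7 and C8 make a four-membered ring that shares C7-C8 with the six-membered ring. The ketone carbon C5 has C2 and C8 as neighbours, and C2, C7 and C8 are drawn as stereocentres, each with one hydrogen. Nothing was optimised in a solvent model: the gas-phase geometries are kept, and the energy in such a model is computed on them as they are; every barrier here is an electronic energy at B3LYP-D3(BJ)/def2-SVP; each barrier stands above the separated molecules. For this step a barrier of 21.8 kcal/mol in the gas phase stands beside one of 19.1 kcal/mol in a conductor-like polarizable continuum model of toluene, a shift of -2.7 kcal/mol with the change of medium. With 79 steps of this class counted, the barrier shifts by a median of -1.7 kcal/mol, in eight of ten steps by -3.1 kcal/mol to -0.9 kcal/mol; this step, itself counted, lies within that span. Turning to a further step of this class, take 1.7 kcal/mol off its barrier in the gas phase to estimate the one in the conductor-like model of toluene, in most cases within 1.4 kcal/mol (so far does the span reach from its median); what the margin covers is the shift's spread among the counted steps, not a model's error; the margin of this class is larger than half of its median shift (1.4 kcal/mol against 1.7 kcal/mol): in eight of ten counted steps the barrier shifts the same way, by -3.1 kcal/mol at one end and -0.9 kcal/mol at the other. For the step at hand, 21.8 kcal/mol less 1.7 kcal/mol gives 20.1 kcal/mol; the calculation in the conductor-like model of toluene gives 19.1 kcal/mol, and that leaves 1.0 kcal/mol, inside the margin; had nothing been taken off, 2.7 kcal/mol would lie between the two.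

How often such an estimate holds was counted on some computed cases of the class; for further cases it may hold less often.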